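`COC(=O)[C:8]1=[CH:4][C@@H:3]2[C@@H]([N+](=O)[O-])[C@H](C)[C@H:2]1[O:5][C:9]2=O`

A: Two bonds have to break, C3-C9 and C2-O5, in this reaction: `COC(=O)[C:8]1=[CH:4][C@@H:3]2[C@@H]([N+](=O)[O-])[C@H](C)[C@H:2]1[O:5][C:9]2=O>>COC(=O)[C:8]1=[CH:2][C@@H](C)[C@H]([N+](=O)[O-])[CH:3]=[CH:4]1.O=[C:9]=[O:5]`.
B: Walk me through the reactant. Which atoms make up the rings?
A: A six-membered carbon ring runs through C8, C4, C3, the carbon with the nitro group, the carbon with the methyl group, and C2. C8 bears the ester group and is doubly bonded to C4. A bridge of two atoms spans C2 and C3: O5 sits on C2, C9 sits on C3, and C9 carries a carbonyl oxygen. C4 stands between C3 and C8, and C2 is bonded to C8, so C2, C8, C4 and C3 form a chain of four atoms inside the ring.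
B: And which atoms leave?
A: O5 and C9 stay bonded and go off as `O=[C:9]=[O:5]`. The carbon ring remains as `COC(=O)[C:8]1=[CH:2][C@@H](C)[C@H]([N+](=O)[O-])[CH:3]=[CH:4]1`, with its nitro, methyl and ester groups on the same carbons.
B: What does the drawing ask of the neighbouring bonds?
A: C3-C4 rises to a double bond, C8-C2 rises to a double bond, C4-C8 drops to a single bond, and O5-C9 rises to a double bond.
B: Give the step its name.
A: As drawn, from left to right, this step is a retro-Diels-Alder loss of carbon dioxide from the bicyclic adduct of a 2-pyrone and an alkene.
B: What are the terms of the calculation?
A: The level is B3LYP-D3(BJ)/def2-SVP in the gas phase and the energies are given in electronic energy, unless something else is named; a barrier is counted from the minimum at the reactant end of the path. The charges are IAO charges and the bond orders are of Wiberg's kind, in the IAO basis.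
B: Where does the transition state lie?
A: The transition state lies at 51% of the stretch of the path in which the bonds change.
B: How far have the two breaking bonds changed there?
A: The two breaking bonds have made 55% of their change in bond order at the transition state, on average: by that measure (under 40% early, over 60% late) it is central; where it lies on the way, in per cent of the stretch, is another measure.
B: Show me C3-C9 and C2-O5 on the path.
A: 49% into the stretch of the path in which the bonds change, the electronic energy at B3LYP-D3(BJ)/def2-SVP in the gas phase stands at 32.0 kcal/mol above the minimum at the reactant end of the path; C3-C9 is 1.84 Å long (bond order 0.55), C2-O5 is 2.09 Å long (0.33).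
B: How high is the barrier?
A: The calculation gives a barrier of 32.1 kcal/mol in electronic energy above the minimum at the reactant end of the path at B3LYP-D3(BJ)/def2-SVP in the gas phase, and beside it stands a barrier of 38.4 kcal/mol in electronic energy above the minimum at the reactant end of the path at ωB97M-V/def2-TZVP//B3LYP-D3(BJ)/def2-SVP in the gas phase. The path has a single stage.
B: Now C3-C9 and C2-O5 again, on the product side of the transition state.
A: 98% into the stretch of the path in which the bonds change, the electronic energy at B3LYP-D3(BJ)/def2-SVP in the gas phase stands at 11.3 kcal/mol above the minimum at the reactant end of the path; C3-C9 is 2.42 Å long (bond order 0.07), C2-O5 is 2.39 Å long (0.03). The point at 98% of that stretch is not the path's end: its energy stands 21.8 kcal/mol above the minimum at the product end of the path. The step has a reaction energy of -10.5 kcal/mol in electronic energy between the minima at the two ends of the path at B3LYP-D3(BJ)/def2-SVP in the gas phase.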